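`C1CC([C:2]2([N+:6](=[O:7])[O-:8])CCCC[CH2:4]2)C1>>[O:7]=[N:6][OH:8].C1CC([C:2]2=[CH:4]CCCC2)C1`

`CC(=O)OC[C:2]1([N+:6](=[O:7])[O-:8])CCCC[CH2:4]1>>CC(=O)OC[C:2]1=[CH:4]CCCC1.[N:6](=[O:7])[OH:8]`

Read from left to right, both reactions drawn here are of one class: each is a five-centre loss of nitrous acid from a nitroalkane.

Both reactions start from the same frame: a six-membered carbon ring in which one ring carbon, C2, carries a nitro group. That nitro group is N6 with its two oxygens, O7 and O8. The neighbouring ring carbon, C4, is an ordinary ring methylene, and one of its hydrogens is H4. The bond changes are the same in the cyclobutyl member and the acetoxymethyl member. O8 takes H4: H4-O8 forms and H4-C4 breaks. C2-N6 breaks, which takes the whole nitrogen unit off the ring, and C4-C2 rises to a double bond. The one group that changes is the second substituent on C2. In the cyclobutyl member it is a four-membered carbon ring, joined to C2 through one of its ring carbons. In the acetoxymethyl member it is a methylene carbon joined to C2, and that methylene carries the single-bonded oxygen of an acetate ester. Either way the group is attached directly to C2, a reacting atom. The products are nitrous acid, made up of N6, O7, O8 and H4, and a cyclohexene with its double bond between C2 and C4, still carrying the group.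

No lower barrier is named where the two lie within 1.0 kcal/mol; both kinds of energy rest on the geometries computed at B3LYP-D3(BJ)/def2-SVP, and the harmonic frequencies are computed there too; both members' barriers are counted from the reactant at its lowest located minimum; the numbers compared are barriers at B3LYP-D3(BJ)/def2-SVP in the gas phase; a zero-point-corrected energy holds the electronic energy and the zero-point energy of the harmonic vibrations.

In electronic energy, the cyclobutyl member has a barrier of 46.6 kcal/mol and the acetoxymethyl member one of 44.7 kcal/mol, a gap of 1.9 kcal/mol with the acetoxymethyl member as the lower.

For the cyclobutyl member the barrier in the zero-point-corrected energy is 41.1 kcal/mol, for the acetoxymethyl member it is 39.5 kcal/mol, a gap of 1.6 kcal/mol with the acetoxymethyl member as the lower.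

With the change of the kind of energy the cyclobutyl member's barrier moves by -5.5 kcal/mol and the acetoxymethyl member's by -5.2 kcal/mol: the gap (the acetoxymethyl member's barrier less the cyclobutyl member's) goes from -1.9 kcal/mol to -1.6 kcal/mol and so moves by 0.3 kcal/mol.

Taking the counted pairs of the class together, 88 pairs of 93 reactions, 5.2 kcal/mol is the median size of a barrier's move and 0.2 kcal/mol that of a gap's; eight of ten gaps move by 0.3 kcal/mol or less; 46 of the pairs have a gap that is called in electronic energy: in the zero-point-corrected energy the order is kept in 45 of these, turned round in none and too close to call in 1; this pair is one of those counted.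

As for a further pair of this class, the gap in electronic energy carries over to the zero-point-corrected energy as it is, within 0.3 kcal/mol in eight cases of ten; against a gap's 0.2 kcal/mol, a barrier's own median move is 5.2 kcal/mol: twice as much or more; these numbers leave aside how near the harmonic treatment comes to the truth.

For this pair the gap's move is 0.3 kcal/mol: within the 0.3 kcal/mol that covers eight cases of ten; and the order stands: the lower barrier is the acetoxymethyl member's in electronic energy and in the zero-point-corrected energy.

How often such an estimate holds was counted on some computed cases of the class; for further cases it may hold less often.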